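What could the forecaster see, and what was hidden from it? It saw the two drawn structures, `CN/[C:3]([CH2:8][C:4]#N)=[C:7](/C)N` and `C=C(NC)C(C)(N)C#N`, the list of bonds that change, and the method. It saw no energy, no length and no bond order.

The drawings already say a good deal. The cyano carbon C4 sits on the methylene carbon C8 in the reactant and on C7 in the product. C8-C4 breaks and C7-C4 forms. C3 lies between C8 and C7, so the reacting atoms C3, C7, C4 and C8 close a ring of four atoms at the transition state. C7-C3 drops to a single bond, and C3-C8 rises to a double bond. Both C3 and C7 carry a nitrogen substituent.

How did the forecast get from there to numbers? The forecaster reasoned that the two amino groups would spread positive character over the three-carbon unit while electron density flowed toward the cyano group. It thought that such a polarised, ion-pair-like passage should make the climb much easier than in an unsubstituted case. The forecaster pictured the cyano carbon hovering over the middle of the three-carbon unit, and it expected both partial bonds to be stretched well beyond a single bond. The forecaster judged the two sides to be roughly equal in energy, so it expected a central transition state.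

What has to be known first is where C4 stands at the saddle point. In the reactant minimum the optimised structure has C8-C4 at 1.47 Å at the reactant end of the path. At the saddle point the same bond appears as C8-C4 at 1.65 Å at the transition state. On this breaking bond, the forecast of 2.40 Å for C8-C4 was 0.75 Å too long. And the new bond? The geometry shows C7-C4 at 1.65 Å, which ends as C7-C4 at 1.48 Å at the product end of the path. The blind forecast of 2.35 Å for C7-C4 at the transition state was 0.70 Å too long.

Lengths alone leave open how much bonding is in place. For that a convention is needed: the bond orders are of Wiberg's kind, in the IAO basis and the charges are IAO charges. The saddle point carries C7-C4 with a bond order of 0.72 at the transition state and C8-C4 with a bond order of 0.75. Within the three-carbon unit the analysis has C3-C8 with a bond order of 1.04 and C7-C3 with a bond order of 0.98. How far along is each of the two bonds to C4? C7-C4 has made 71% of its change in bond order, and C8-C4 has made 28% of its change in bond order. The two forming and breaking bonds have made 49% of their change in bond order on average. Regarding the place of the saddle point on the path, the blind forecast that the transition state would be central holds: the transition state is central.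

The remaining question is how high the climb is. Here too a convention comes before the number: the level is B3LYP-D3(BJ)/def2-SVP in the gas phase and the energies are given in electronic energy, unless something else is named; a barrier is counted from the minimum at the reactant end of the path. The two minima are linked by a reaction energy in electronic energy between the minima at the two ends of the path at B3LYP-D3(BJ)/def2-SVP in the gas phase that comes to -1.3 kcal/mol. Between them the calculation finds a 69.1 kcal/mol barrier in electronic energy above the minimum at the reactant end of the path at B3LYP-D3(BJ)/def2-SVP in the gas phase. For this height, the blind forecast of 32.0 kcal/mol for the barrier in electronic energy above the minimum at the reactant end of the path at B3LYP-D3(BJ)/def2-SVP in the gas phase was 37.1 kcal/mol too low.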